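Start at the far end of `Cc1ccncc1-c1cc[n:3][c:4]2c1c[n:7][n:6]2-[c:1]1[c:2](Cl)ccc[n:5]1`, case A, with the methylpyridine ring. It hangs by one of its carbons on a six-membered ring that holds N3, and this ring is fused through C4 to a five-membered ring carrying N6 and N7. From N6 the bond runs to C1 of a chloropyridine ring, which also holds C2 and N5. Now take `COC(=O)/C=[CH:11]/[c:8]1[nH]c2cccc[c:13]2[c:14]1-[c:15]1[c:9](Cl)nc2ccccc2[n:12]1`, case B, from its ester end. A methyl ester sits on an alkene whose far carbon, C11, holds H11 and bonds to C8 of an indole. Around the five-membered ring of that indole, C8 is bonded to C14, and C14-C15 joins the indole to a chloroquinoxaline, whose six-membered ring holds C9 and N12 and is fused to a benzene ring. Each shows the passage of two linked aromatic rings through one plane. Both axes leave a five-membered ring and enter a six-membered ring that contains nitrogen. They differ at the near end: the axis of case A starts from a ring nitrogen, N6, and that of case B from a ring carbon, C14. Only case B has an open side chain beside its axis. A neural network potential named OrbMol v2 gave both energies and geometries. For each one, read the four neighbours of the axis, then pair them across the plane. Case A goes first. Next to the axis of case A, N7 is bare, C4 belongs to a fused ring, N5 is bare and C2 bears a chlorine. Going through the plane brings C4 of case A past N5 and N7 past C2. At the transition state the twist of one ring against the other of case A comes to 0°; it is about 65° at the start and about 65° at the end. Where C4 of case A passes N5, the nearest approach is N3···N5 at 2.81 Å. The measure is gas-phase electronic energy, from the starting minimum. The passage costs a barrier of 6.1 kcal/mol for case A. One starting conformer of each molecule was followed. End minus start of case A is 0.0 kcal/mol, too little to call one the lower. The potential stands in for ωB97M-V/def2-TZVPD. Case B gets the same reading. Around C14-C15 of case B, C8 bears an alkene or imine carbon, C13 belongs to a fused ring, C9 bears a chlorine and N12 is bare. Going through the plane brings C8 of case B past N12 and C13 past C9. A turn about C11-C8 of case B comes with the motion. The angle between the two ring planes of case B moves from about 55° through 3° at the saddle to about 55°. H11 rides on the side chain at C8, the edge that meets the quinoxaline nitrogen. At the transition state, where C8 of case B meets N12, H11···N12 is down to 2.42 Å. A single way over the top was computed per molecule, and others may exist. The passage here takes a climb of 11.1 kcal/mol to the saddle point for case B. End minus start of case B comes to 0.0 kcal/mol, and the two count as level. Case B has the higher barrier, 5.0 kcal/mol above that of case A. Look back at the drawings for what else sets them apart: a methylpyridine at one far end, and an ester chain and a pair of benzene rings on the other molecule. These molecules differ in more than the groups next to the axis.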